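`CN1C[C:1](=[O:2])c2ccccc2S1(=O)=O.[RuH2:3]<-1<-2(<-[C-]#[O+])<-[NH:4](CC[P]1(c1ccccc1)c1ccccc1)CC[P]2(c1ccccc1)c1ccccc1`

The organic partner is a cyclic ketone, and its reacting centre is C1, which carries O2 and is bound on one side to a ring methylene group and on the other to a benzene ring. C1 belongs to a six-membered ring fused to that benzene ring; the same ring holds a sulfonyl group and a nitrogen bearing a methyl group. The metal partner is a ruthenium complex, and the drawing sets the two side by side and then gives what becomes of them: `CN1C[C:1](=[O:2])c2ccccc2S1(=O)=O.[RuH2:3]<-1<-2(<-[C-]#[O+])<-[NH:4](CC[P]1(c1ccccc1)c1ccccc1)CC[P]2(c1ccccc1)c1ccccc1>>CN1C[C@@H:1]([O-:2])c2ccccc2S1(=O)=O.[RuH+:3]<-1<-2(<-[C-]#[O+])<-[NH:4](CC[P]2(c2ccccc2)c2ccccc2)CC[P]1(c1ccccc1)c1ccccc1`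

In kind, the step is a hydride transfer from ruthenium to a carbonyl carbon, which gives an ion pair. By the drawing, C1-H3 forms while Ru3-H3 breaks. On the product side C1 has become a stereocentre bearing the former H3, the alkoxide oxygen O2, the ring methylene group and the benzene ring, and the ruthenium fragment carries a positive charge. The neural network potential OrbMol v2 yielded both energies and geometries.

The ligands of Ru3 at the start include carbon monoxide and an amine pincer with two diphenylphosphino arms. The amine nitrogen is N4, which carries H4, and each arm reaches the metal through its phosphorus atom. Ru3 also holds H3 and a second hydrogen without a label, which stays in place across the drawing.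

The drawing leaves several matters open. Do the ketone and the complex stay apart until H3 moves, or do they meet first? How far along the way from Ru3 to C1 is H3 at the top? Does H4 take part as O2 gains its negative charge? Does H3 leave Ru3 entirely, and do the charged products drift apart? What does the crossing cost?

The two drawn molecules lie together as a single complex at the start. Bond lengths at the start and the end are left out, as too few were checked.

The top is the point to read in detail. C1-H3 is 1.59 Å at the top, while Ru3-H3 comes to 1.77 Å at the top. The angle Ru3-H3-C1 measures 145° at the top. At the top O2-C1 reads 1.25 Å, and at the top Ru3-N4 measures 2.18 Å. The amine hydrogen has its own set of figures. N4-H4 reads 1.03 Å at the top, and O2···H4 is 2.00 Å at the top. The angle N4-H4-O2 is 146° at the top.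

The end settles the remaining structural questions. Though it is not drawn, at the end H3 is still held by Ru3 as well. At the end H4 is still on N4 and holds O2, and the two ions lie together as a pair.

The energies come last. OrbMol v2 aims to copy ωB97M-V/def2-TZVPD; a small network trained at that level on like steps corrected the electronic energies. Electronic energies contain no zero-point energy, and a hydrogen moves in this step. The measure is gas-phase electronic energy, from the starting minimum. The crossing runs through a saddle point 6.8 kcal/mol above the start. A single arrangement and conformer of the partners was followed, and a lower one is not ruled out. The step ends 2.8 kcal/mol above its start, and the same saddle point gives 4.0 kcal/mol for the reverse step. Just this step of the cycle was calculated.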